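The question is how high the barrier of the step `c1c(NS(=O)(C(F)(F)F)=O)ccc(c1)OCc1nnn([C@@H]2[C@@H:4](O)[C@@H:1]([C@@H](CO)OC2)[O:3][C:5](C)=[O:8])c1>>[OH:8][C:5](=[O:3])C.FC(S(Nc1ccc(cc1)OCc1nnn(c1)[C@H]1CO[C@@H]([CH:1]=[C:4]1O)CO)(=O)=O)(F)F` lies and how long O8-H4 and O3-C1 are at its transition state. The forecaster could see the structures, the bonds that change, the level and the medium, and it could see no number of the calculation.

As drawn, the step is a loss of acetic acid from an acetate. The reactant carries a six-membered ring with one oxygen in it. C1 bears the acetate through O3, and C4, next to it in the ring, bears a hydroxyl group and H4. O8 is the carbonyl oxygen on C5. Between the two sides O8-H4 forms, O3-C1 breaks and C4-H4 breaks. C5-O8 falls to a single bond, C5-O3 rises to a double bond and C1-C4 turns into a double bond. The ring product keeps the hydroxyl group on C4.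

The forecaster reasoned that O8 would reach over to pull H4 from C4 as O3-C1 broke. It expected the carbon-oxygen bond at C1 to stretch ahead of the hydrogen transfer. It pictured an ion-pair-like transition state with positive charge on C1. A secondary centre at C1 should help somewhat. The forecaster argued that the ring oxygen and the hydroxymethyl group on the neighbouring ring carbon would disfavour that charge. The hydroxyl group on C4 should slightly help the carbon-hydrogen cleavage. The acetate and H4 would need to sit close together, at some cost in ring distortion. The forecaster concluded its barrier from a balance of these penalties against the hydroxyl assistance. It expected O3-C1 to be strongly stretched at the transition state. H4 should stand somewhat closer to O8 than to C4.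

OrbMol v2 (a neural network potential) provided both geometries and energies. The potential aims to copy ωB97M-V with def2-TZVPD. A small network trained on like steps at the potential's target DFT level corrected each electronic energy. The zero is the starting minimum, with gas-phase electronic energy. The step comes with an energy change of 5.4 kcal/mol between the two end minima, the products lying together as one complex. For its height the calculation arrives at an activation barrier of 53.3 kcal/mol. The blind forecast of 51.0 kcal/mol for the barrier came out 2.3 kcal/mol too low. A single starting conformer stands behind the barrier.

The geometry comes next. The Wiberg bond orders come from GFN2-xTB. In the acetate unit the transition state shows C5-O8 with a bond order of 1.40 in the transition state and C5-O3 with a bond order of 1.48. In the ring it has C1-C4 with a bond order of 1.32. At C4 the computed structure shows C4-H4 with a bond order of 0.50. The lengths of that bond are C4-H4 measuring 1.10 Å at the start of the path and C4-H4 measuring 1.28 Å at the saddle.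

At C1 the saddle point shows O3-C1 with a bond order of 0.26. The lengths of this bond are O3-C1 measuring 1.43 Å at the reactant end of the path and O3-C1 measuring 2.12 Å at the saddle point. The forecast of 2.15 Å for O3-C1 was 0.03 Å too long.

Around H4 the saddle point shows O8-H4 with a bond order of 0.30. The computed lengths of this bond are O8-H4 measuring 0.98 Å at the end of the path and O8-H4 measuring 1.40 Å at the saddle. The forecast of 1.27 Å for O8-H4 was 0.13 Å too short. The guess that H4 would stand closer to O8 than to C4 did not hold, as it is closer to C4 at the saddle. Zero-point energy is missing from the electronic energies, and a hydrogen moves in this step.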